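`FC(F)(F)[C:3]1=[C:5](c2ccccc2Cl)[C@@H:1]2CC[C@H:9]1[C:7]2=[O:8]`

Trust only what the drawing shows at the start. C3 carries the trifluoromethyl group and C5 the chlorophenyl ring, and these two carbons share a double bond. C1 is bonded to C5, C9 is bonded to C3, and C1 and C9 are linked by a chain of two methylene groups. C7 is bonded to C1 and to C9, and it holds O8 as a carbonyl group. The step as drawn is `FC(F)(F)[C:3]1=[C:5](c2ccccc2Cl)[C@@H:1]2CC[C@H:9]1[C:7]2=[O:8]>>[O+:8]#[C-:7].FC(F)(F)[C:3]1=[CH:9]CC[CH:1]=[C:5]1c1ccccc1Cl`. The step drawn here, read from left to right, is a cheletropic loss of carbon monoxide from a cyclic ketone to a diene.

Both sides can be read directly. C1-C7 breaks and C9-C7 breaks. C1-C5 rises to a double bond, C3-C9 rises to a double bond, C7-O8 rises to a triple bond, and C5-C3 drops to a single bond.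

What would one expect from that alone? The forecaster reasoned that allylic character would develop over three carbons as the bonds lengthen. The forecaster argued that a lead for C9-C7 would leave the aryl group at a terminus, where it should delocalize best. The forecaster reasoned that a lead for C1-C7 would leave C3 with its trifluoromethyl group at the terminus, which should stabilize far less. The forecaster concluded that C9-C7 should run ahead of C1-C7. The forecaster judged the step strongly exothermic and expected an early transition state. It expected one concerted stage through a single transition state, with no intermediate. The forecaster thought the driving force large and guessed a barrier from that.

Each of these can be tested, once two conventions are fixed. Barriers are counted from the minimum at the reactant end of the path; unless something else is named they are given in electronic energy, in the gas phase, at B3LYP-D3(BJ)/def2-SVP. Likewise, by bond order is meant the Wiberg bond order in the IAO basis, by charge the IAO charge.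

How long are C1-C7 and C9-C7 partway up the climb? 27% into the stretch of the path in which the bonds change, the electronic energy at B3LYP-D3(BJ)/def2-SVP in the gas phase stands at 26.6 kcal/mol above the minimum at the reactant end of the path; C1-C7 is 1.90 Å long (bond order 0.65), C9-C7 is 1.84 Å long (0.69).

Where does the transition state lie? The transition state comes at 49% of the stretch of the path in which the bonds change. The blind forecast that the transition state would be early does not hold: judged by how far the bond changes have come, the transition state is central.

How high is that saddle point? The calculation gives a 35.1 kcal/mol barrier in electronic energy above the minimum at the reactant end of the path at B3LYP-D3(BJ)/def2-SVP in the gas phase. Beside it stands a 37.5 kcal/mol barrier in electronic energy above the minimum at the reactant end of the path at ωB97M-V/def2-TZVP//B3LYP-D3(BJ)/def2-SVP in the gas phase. The blind forecast of 18.0 kcal/mol for the barrier in electronic energy above the minimum at the reactant end of the path at B3LYP-D3(BJ)/def2-SVP in the gas phase lies 17.1 kcal/mol under the calculated value.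

Do C1-C7 and C9-C7 change one after the other? The blind forecast that C9-C7 would change before C1-C7 along the path does not hold: along the path C1-C7 and C9-C7 change together. C1-C7 reaches half of its change at 43% of the stretch of the path in which the bonds change, and C9-C7 reaches half of its change at 45% of that stretch.

Now the shape of the path. The blind forecast that the path would run in one stage holds: along the path the bonds change in one stage.

What is left of C1-C7 and C9-C7 past the saddle point? 98% into the stretch of the path in which the bonds change, the electronic energy at B3LYP-D3(BJ)/def2-SVP in the gas phase stands at 20.4 kcal/mol above the minimum at the reactant end of the path; C1-C7 is 2.64 Å long (bond order 0.05), C9-C7 is 2.63 Å long (0.05). At 98% of that stretch the path is not yet at its end: the energy there lies 11.7 kcal/mol above the minimum at the product end of the path. The calculation finds a reaction energy in electronic energy between the minima at the two ends of the path at B3LYP-D3(BJ)/def2-SVP in the gas phase that comes to 8.7 kcal/mol. The blind forecast that the step would be strongly exothermic does not hold at this level: between these minima the step is uphill.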